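The case is the reaction `N[N:7](N)[CH2:1][CH2:3][CH:8]=O>>[CH2:3]=[CH2:1].N[N:7](N)[CH:8]=O`, and the drawing already says much about it. The reactant is a chain of three carbons with a different group at each end. N7 carries two amino groups and is joined to the methylene carbon C1. C1 is joined to the second methylene carbon, C3, and C3 is joined to C8, the carbon of the aldehyde group. Two bonds have to break, C3-C8 and C1-N7, and one bond forms, N7-C8, so the nitrogen with its two amino groups passes from C1 to C8. C1-C3 rises to a double bond. The two methylene carbons leave as `C=C`, while N7 and C8 end up joined in `NN(N)C=O`.

In the calculation, the reacting atoms N7, C1, C3 and C8 form a ring of four atoms at the saddle point. That saddle point and the minima on both sides were optimised at B3LYP-D3(BJ)/def2-SVP. Three further levels are single points on those structures: B3LYP/def2-SVP, M06-2X/def2-TZVP and ωB97M-V/def2-TZVP. What does the dispersion term do to the barrier of this step? How far does the barrier shift at each of the other two levels? And how high is it at each level, once the shifts are known?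

Unless something else is named, an energy here is an electronic energy at B3LYP-D3(BJ)/def2-SVP in the gas phase, and a barrier is counted from the minimum at the reactant end of the path.

The shifts come in the order of the names, beginning with the dispersion term. At B3LYP-D3(BJ)/def2-SVP, in electronic energy, the D3(BJ) dispersion term moves the barrier, counted from the minimum at the reactant end of the path, by 0.9 kcal/mol, which counts as about the same. Next, going from B3LYP-D3(BJ)/def2-SVP to M06-2X/def2-TZVP//B3LYP-D3(BJ)/def2-SVP, in electronic energy in the gas phase, raises the barrier, counted from the minimum at the reactant end of the path, by 3.7 kcal/mol. Then, going from B3LYP-D3(BJ)/def2-SVP to ωB97M-V/def2-TZVP//B3LYP-D3(BJ)/def2-SVP, in electronic energy in the gas phase, raises the barrier, counted from the minimum at the reactant end of the path, by 3.6 kcal/mol.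

The barriers themselves come in the same order, starting from the level of the geometry. Keeping the structures of the saddle point and of the minima on both sides as B3LYP-D3(BJ)/def2-SVP gave them, the barrier in electronic energy above the minimum at the reactant end of the path in the gas phase is 56.4 kcal/mol at B3LYP-D3(BJ)/def2-SVP, 57.3 kcal/mol at B3LYP/def2-SVP, 60.1 kcal/mol at M06-2X/def2-TZVP and 60.0 kcal/mol at ωB97M-V/def2-TZVP.

Now the reaction energies, in that order once more. For the loss of the alkene from this chain, the calculation finds a 2.8 kcal/mol reaction energy in electronic energy between the minima at the two ends of the path at B3LYP-D3(BJ)/def2-SVP in the gas phase, and beside it stands a 1.3 kcal/mol reaction energy in electronic energy between the minima at the two ends of the path at B3LYP/def2-SVP//B3LYP-D3(BJ)/def2-SVP in the gas phase. Next come a 4.8 kcal/mol reaction energy in electronic energy between the minima at the two ends of the path at M06-2X/def2-TZVP//B3LYP-D3(BJ)/def2-SVP in the gas phase and a 5.0 kcal/mol reaction energy in electronic energy between the minima at the two ends of the path at ωB97M-V/def2-TZVP//B3LYP-D3(BJ)/def2-SVP in the gas phase.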